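`N#C[C:11]1=[C:6](C#N)[C@@H:9]2[CH2:5][CH2:3][C@H:4]1[CH:10]=[C:1]2c1c(F)c(F)c(F)c(F)c1F>>N#C[c:11]1[c:6](C#N)[cH:9][c:1](-c2c(F)c(F)c(F)c(F)c2F)[cH:10][cH:4]1.[CH2:5]=[CH2:3]`

`N#C[C:11]1=[C:6](C#N)[C@H:9]2[CH2:5][CH2:3][C@@H:4]1[CH:10]=[C:1]2c1ccccc1>>N#C[c:11]1[c:6](C#N)[cH:9][c:1](-c2ccccc2)[cH:10][cH:4]1.[CH2:5]=[CH2:3]`

Taken from left to right as drawn, each of the two reactions is a retro-Diels-Alder loss of an alkene from a bicyclooctadiene to an arene.

The pentafluorophenyl member and the phenyl member share one frame. On the left-hand side of each stands a single bicyclic molecule with two bridgeheads, C9 and C4, joined by three links of two carbons each: C5 and C3, a saturated bridge; C6 and C11, a double bond with a cyano group on each carbon; and C1 and C10, a second double bond. On the right-hand side of each stand two molecules: ethene, made of C3 and C5, and a benzene ring made of C1, C9, C6, C11, C4 and C10.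

Two bonds break, C9-C5 and C4-C3, and these are the bonds that tie the saturated bridge to the bridgeheads. C3-C5 rises to a double bond, the one in ethene. C9-C6, C9-C1, C11-C4 and C4-C10, drawn single on the left, gain double-bond character as bonds of the benzene ring. C6-C11 and C10-C1, drawn double on the left, are bonds of that ring on the right.

The one group changed from member to member stands on C1: a pentafluorophenyl group in the pentafluorophenyl member, a phenyl group in the phenyl member. On the left-hand side, C1 is a carbon of the C10-C1 double bond and the direct neighbour of the bridgehead C9, which holds C9-C5. The other bridgehead, C4, is two bonds from C1, through C10. On the right-hand side, the group stands on C1 of the benzene ring, between C9 and C10 and opposite C11.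

Only the medium changes; the reaction energies stay electronic and at B3LYP-D3(BJ)/def2-SVP; lower means further towards the negative; at 1.0 kcal/mol or less apart, two reaction energies are too close to call; structures are not part of the comparison: reactants and products are the gas-phase ones in both media; a reaction energy is, for both members, the difference between the separate, relaxed molecules of the two sides, left-hand side subtracted from right-hand side.

In the gas phase the pentafluorophenyl member shows a reaction energy of 6.2 kcal/mol, the phenyl member one of 4.3 kcal/mol: a difference of 1.9 kcal/mol, and the phenyl member lies lower.

The reaction energies in a conductor-like polarizable continuum model of toluene are 5.7 kcal/mol (the pentafluorophenyl member) and 3.7 kcal/mol (the phenyl member); the two differ by 2.0 kcal/mol, with the phenyl member the lower.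

The phenyl member's reaction energy less the pentafluorophenyl member's equals the energy of an exchange on paper, in which the phenyl member's reaction runs forwards and the pentafluorophenyl member's backwards.

The pentafluorophenyl member's reaction energy shifts by -0.5 kcal/mol between the gas phase and the conductor-like model of toluene; the phenyl member's shifts by -0.6 kcal/mol; the difference reads -1.9 kcal/mol in the gas phase and -2.0 kcal/mol in the conductor-like model of toluene and so changes by 0.1 kcal/mol.

In this class, where 74 pairs of 79 reactions are counted, the median sizes are 0.7 kcal/mol for the shift of a reaction energy and 0.1 kcal/mol for the change of a difference; in eight pairs out of ten the change stays at 0.4 kcal/mol or less; 34 pairs can be ranked in the gas phase, and in the conductor-like model of toluene the ranking is unchanged in 33, reversed in none and lost, as too close, in 1; this pair is one of the pairs counted for the class.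

Looking ahead to the next pair of this class, take the difference in the conductor-like model of toluene to be its value in the gas phase: within 0.4 kcal/mol of that value eight times out of ten; the lower member stays the lower in 33 of 34 pairs that can be ranked; a difference changes by 0.1 kcal/mol in the median, a reaction energy on its own shifts by 0.7 kcal/mol: at least twice as much; the accuracy of the continuum model is not what these counts test.

Carried over unchanged, this pair's difference would be off by 0.1 kcal/mol, within the 0.4 kcal/mol allowed; in the gas phase as in the conductor-like model of toluene, the lower reaction energy belongs to the phenyl member.

How often such an estimate holds was counted on some computed cases of the class; for further cases it may hold less often.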